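Notes to self on this cycloaddition, `[CH:5]#[N+:3][O-:9].CO/[CH:7]=[CH:6]/C=O>>CO[C@@H:7]1[CH:5]=[N:3][O:9][C@H:6]1C=O`. Start with what sits where. In `[CH:5]#[N+:3][O-:9]` the carbon C5 carries one hydrogen and is drawn with a triple bond to N3; N3 bears the formal positive charge and O9 the formal negative one. In `CO/[CH:7]=[CH:6]/C=O` the double bond C7-C6 has a methoxy group on C7 and an aldehyde group on C6, on opposite sides as drawn.

Two bonds form: C5-C7 is a new bond and O9-C6 is a new bond. C5-N3 drops to a double bond, and C7-C6 drops to a single bond. The product `CO[C@@H:7]1[CH:5]=[N:3][O:9][C@H:6]1C=O` is a ring with five members, with the methoxy carbon next to C5 and the aldehyde carbon next to O9.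

At the saddle point the reacting atoms form a ring of five atoms, and the aldehyde carbonyl group is s-cis to the reacting double bond C7-C6. The saddle point and the minima on both sides were optimised at B3LYP-D3(BJ)/def2-SVP in the gas phase; the two further levels are single points on those geometries.

Open questions for these three levels. How high is the barrier at each? By how much does the number differ once the geometry's own level is left? What does each give for the reaction energy?

Convention before any number: energies are given in electronic energy at B3LYP-D3(BJ)/def2-SVP in the gas phase, unless something else is named, and a barrier is counted from the separated molecules.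

Shifts come ahead of the absolute values. Set against B3LYP-D3(BJ)/def2-SVP, B3LYP/6-31G(d)//B3LYP-D3(BJ)/def2-SVP raises the barrier, counted from the separated molecules, by 3.7 kcal/mol, both in electronic energy in the gas phase. Next level: set against B3LYP-D3(BJ)/def2-SVP, ωB97M-V/def2-TZVP//B3LYP-D3(BJ)/def2-SVP raises the barrier, counted from the separated molecules, by 5.4 kcal/mol, both in electronic energy in the gas phase.

Now the barriers themselves, same order of levels: the barrier in electronic energy above the separated molecules in the gas phase, always with the saddle point and the minima on both sides as optimised at B3LYP-D3(BJ)/def2-SVP, comes to 13.8 kcal/mol at B3LYP-D3(BJ)/def2-SVP, 17.5 kcal/mol at B3LYP/6-31G(d) and 19.2 kcal/mol at ωB97M-V/def2-TZVP.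

Reaction energies get their own paragraph. The geometry's own level yields a reaction energy of -28.3 kcal/mol in electronic energy between the separate, relaxed molecules of the two sides at B3LYP-D3(BJ)/def2-SVP in the gas phase. The second level has a reaction energy of -28.3 kcal/mol in electronic energy between the separate, relaxed molecules of the two sides at B3LYP/6-31G(d)//B3LYP-D3(BJ)/def2-SVP in the gas phase. For the third level the calculation finds a reaction energy of -36.5 kcal/mol in electronic energy between the separate, relaxed molecules of the two sides at ωB97M-V/def2-TZVP//B3LYP-D3(BJ)/def2-SVP in the gas phase.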